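`[CH3:6][C:9]1(C)[CH2:3][C@@:4]([c:2]2ccc(cc2)F)([CH2:7][CH2:1][O:5]1)[CH2:8]CNCc1ccccc1`

The ring C9-C3-C4-C7-C1-O5 is the part that moves, and your question was what it takes for that ring to get out of its resting shape. Here is the molecule: `[CH3:6][C:9]1(C)[CH2:3][C@@:4]([c:2]2ccc(cc2)F)([CH2:7][CH2:1][O:5]1)[CH2:8]CNCc1ccccc1`

C9 sits beside O5 and carries a pair of methyl groups, with C6 among them. C3 is the methylene between C9 and C4, and C4 carries the fluorophenyl group through C2 and the benzylaminoethyl chain through C8. C7 and C1 are plain methylenes that lead back to O5. What happens here is a tetrahydropyran ring leaving its chair. C6 on C9 is axial, C8 on C4 is axial and C2 on C4 is equatorial in the starting chair. The path starts from this chair, which need not be the lower one. The origin of both geometries and energies is a neural network potential named OrbMol v2.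

The forecaster fixed on C9 and C4, both fully substituted and bridged by C3, and judged that C6 and C8 pressed hard against each other on the same face of the ring. The forecaster reasoned that no chair escaped this contact, as inversion only put the aryl group C2 opposite an axial methyl, and concluded that the start was already strained. Taking the plain oxane ring as a yardstick, the forecaster argued that twisting around C3 splayed C6 and C8 apart and released the strain progressively, which pulled down the barrier and pulled down the twist-boat even further. Against that gain the forecaster counted the eclipsing at C9-C3 and C3-C4 between fully substituted carbons, along with new gauche contacts for the aryl group and the geminal methyl in the twist form. O5 and the C7-C1 segment looked the easiest part to flex, and the forecaster placed the torsional passage there. The long benzylaminoethyl chain was thought to follow along, with any folded contact against the fluorophenyl ring adding only small noise.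

Now take the calculation along the same ring. The potential was fitted to ωB97M-V in def2-TZVPD. The two minima are a chair and a twist-boat. The total pucker of the ring goes from 0.53 Å in the chair to 0.54 Å at the transition state and to 0.72 Å in the twist-boat. Barriers start from the starting minimum, as gas-phase electronic energy. The path crosses a saddle point 4.9 kcal/mol above the start. The barrier is that of one initial conformer. The second minimum sits 1.0 kcal/mol above the first. The twist-boat then faces a return barrier of 3.9 kcal/mol. The step stops short of the opposite chair, which was left out. On the barrier the forecaster offered 8.5 kcal/mol, which is 3.6 kcal/mol too high. On the end minus the start the forecaster said 3.0 kcal/mol, which is 2.0 kcal/mol too high.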